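The step is `[N-:8]=[N+:5]=[N-:1].Fc1ccc([CH2:4][Br:9])cc1>>Fc1ccc([CH2:4][N:8]=[N+:5]=[N-:1])cc1.[Br-:9]`. As drawn, C4 is a methylene carbon that bears Br9 on one side and a six-membered ring on the other, and that ring carries a fluorine opposite to the methylene group. The partner `[N-:8]=[N+:5]=[N-:1]` is a chain of three nitrogen atoms with a formal negative charge at each end. N8-C4 forms and C4-Br9 breaks, giving `[N-]=[N+]=NCc1ccc(F)cc1` and `[Br-]`.

How high should the climb be? The forecaster reasoned that the ring next to the reacting carbon would ease the substitution relative to a plain primary bromide. It thought that the fluorine would change next to nothing. The forecaster argued that the polar medium would stabilise the compact anion more than the spread-out charge at the saddle point, so that a real barrier should remain.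

Which way should the energy balance go? The forecaster expected the new bond to nitrogen to be stronger than the bond to bromine. It reasoned that bromide would be the better stabilised anion in the medium, so the exchange should release energy.

A convention comes before any value: barriers are counted from the separated molecules; the geometries were optimised in that medium too; unless something else is named they are given in electronic energy, in a conductor-like polarizable continuum model of acetonitrile, at ωB97M-V/def2-TZVP//B3LYP-D3(BJ)/ma-def2-SVP (with p functions on hydrogen). For this saddle point the calculation gives a barrier of 10.0 kcal/mol in electronic energy above the separated molecules at ωB97M-V/def2-TZVP//B3LYP-D3(BJ)/ma-def2-SVP (with p functions on hydrogen) in a conductor-like polarizable continuum model of acetonitrile. On the height of the climb, the blind forecast of 17.0 kcal/mol for the barrier in electronic energy above the separated molecules at ωB97M-V/def2-TZVP//B3LYP-D3(BJ)/ma-def2-SVP (with p functions on hydrogen) in a conductor-like polarizable continuum model of acetonitrile came out 7.0 kcal/mol too high. The blind forecast of -20.0 kcal/mol for the reaction energy in electronic energy between the separate, relaxed molecules of the two sides at ωB97M-V/def2-TZVP//B3LYP-D3(BJ)/ma-def2-SVP (with p functions on hydrogen) in a conductor-like polarizable continuum model of acetonitrile came out 2.3 kcal/mol too high.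

What do the nuclear vibrations at rest do to the number? The answer is that going from electronic energy to electronic energy with zero-point energy at B3LYP-D3(BJ)/ma-def2-SVP (with p functions on hydrogen) in a conductor-like polarizable continuum model of acetonitrile moves the barrier, counted from the separated molecules, by 0.1 kcal/mol, which counts as about the same.

The enthalpy of activation is the difference in enthalpy between the transition state and the reactants, that is, the electronic difference with zero-point and thermal terms added. Here going from electronic energy to enthalpy at B3LYP-D3(BJ)/ma-def2-SVP (with p functions on hydrogen) in a conductor-like polarizable continuum model of acetonitrile moves the barrier, counted from the separated molecules, by 0.0 kcal/mol, which counts as about the same.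

What does the free energy bring? With every mode treated as harmonic, the same saddle point has a barrier of 18.4 kcal/mol in free energy (harmonic, 1 atm) above the separated molecules at ωB97M-V/def2-TZVP//B3LYP-D3(BJ)/ma-def2-SVP (with p functions on hydrogen) in a conductor-like polarizable continuum model of acetonitrile.

How does the standard state enter? Keeping the harmonic treatment, one finds a barrier of 16.6 kcal/mol in free energy (harmonic, 1 M) above the separated molecules at ωB97M-V/def2-TZVP//B3LYP-D3(BJ)/ma-def2-SVP (with p functions on hydrogen) in a conductor-like polarizable continuum model of acetonitrile.

What remains is the handling of the soft vibrations. With it the result is a barrier of 19.5 kcal/mol in free energy (low modes after Grimme, 1 atm) above the separated molecules at ωB97M-V/def2-TZVP//B3LYP-D3(BJ)/ma-def2-SVP (with p functions on hydrogen) in a conductor-like polarizable continuum model of acetonitrile.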